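I start with what is drawn. The small partner is ethane, `C[CH3:9]`. C9 is one of its carbons, and H9 sits on it. The other partner is `[NH:8]=[C:4]=[C:3](O)[CH:5]=[O:1]`. C3 carries a hydroxyl group and the formyl group made of C5 and O1. C3 is doubly bonded to C4, and C4 is doubly bonded to N8, which bears one hydrogen.

Now the product, `[H]/[N:8]=[C:4]([CH2:9]C)\[C:3](O)=[CH:5]/[OH:1]`. C9 sits on C4 as part of an ethyl group, and the former H9 sits on O1. So I commit to this: C9-C4 forms, O1-H9 forms and C9-H9 breaks. C5-O1 drops to a single bond, C3-C5 rises to a double bond, and C3-C4 drops to a single bond. At the saddle point, six of the named atoms form a ring: C9, C4, C3, C5, O1 and H9. N8 stands outside it.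

I take that saddle point and the minima on both sides as optimised at B3LYP-D3(BJ)/def2-SVP. Every other level is a single point on those geometries. I have three questions. How high is the barrier at the geometry's own level? What does each other level give? How far does each one lie from the geometry's own level?

The level is B3LYP-D3(BJ)/def2-SVP in the gas phase and the energies are given in electronic energy, unless something else is named; a barrier is counted from the separated molecules. The calculation gives a barrier in electronic energy above the separated molecules at B3LYP-D3(BJ)/def2-SVP in the gas phase that comes to 46.8 kcal/mol. I take the other levels one at a time. The first single point yields a barrier in electronic energy above the separated molecules at B3LYP/def2-SVP//B3LYP-D3(BJ)/def2-SVP in the gas phase that comes to 52.4 kcal/mol. Next I have a barrier in electronic energy above the separated molecules at M06-2X/def2-TZVP//B3LYP-D3(BJ)/def2-SVP in the gas phase that comes to 51.3 kcal/mol. The third single point brings a barrier in electronic energy above the separated molecules at ωB97M-V/def2-TZVP//B3LYP-D3(BJ)/def2-SVP in the gas phase that comes to 51.2 kcal/mol.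

Now I turn to the shifts, in the same order. I begin with the dispersion term: at B3LYP-D3(BJ)/def2-SVP, in electronic energy, the D3(BJ) dispersion term lowers the barrier, counted from the separated molecules, by 5.6 kcal/mol. Then I take the second single point: in electronic energy in the gas phase, the change from B3LYP-D3(BJ)/def2-SVP to M06-2X/def2-TZVP//B3LYP-D3(BJ)/def2-SVP raises the barrier, counted from the separated molecules, by 4.5 kcal/mol. I finish with the third: in electronic energy in the gas phase, the change from B3LYP-D3(BJ)/def2-SVP to ωB97M-V/def2-TZVP//B3LYP-D3(BJ)/def2-SVP raises the barrier, counted from the separated molecules, by 4.4 kcal/mol.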